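Seen cold, the structures bring one thought to mind: this is a six-membered ring with one carbon-carbon double bond and one nitrogen-nitrogen double bond, and the step runs as `COC(=O)[C:9]1=[C:1]([N+](=O)[O-])[CH2:4][N:6]=[N:5][CH2:2]1>>COC(=O)[C:9]([C:1]([N+](=O)[O-])=[CH2:4])=[CH2:2].[N:6]#[N:5]`. The step drawn here, read from left to right, is a retro-Diels-Alder loss of dinitrogen from a 3,6-dihydropyridazine to a diene.

Reading the drawing, the ring atoms run C9, C1, C4, N6, N5, C2. C1 carries the nitro group and C9 carries the ester group. C4 and C2 are the two methylene carbons, each tied to one of the two nitrogens. C4-N6 and C2-N5 break. C1-C9 drops to a single bond, while C4-C1 and C9-C2 each rise to a double bond, and N5-N6 rises to a triple bond. The two nitrogens leave as dinitrogen, and the four ring carbons remain as a diene with methylene ends on C1 and C9.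

The forecaster reasoned that the step should be strongly exothermic, with the nitrogens gaining a triple bond and the diene gaining conjugation. It reasoned that so much driving force should put the transition state early, close to the reactant in look. The two carbon-nitrogen bonds would then be stretched but still some way from gone. The forecaster thought the nitro group on C1 a stronger pull on electrons than the ester group on C9. It argued, mistakenly, that density building at C4 would spread through C1 into the nitro group, though such allylic density would spread to C9 and the ester instead, and on that mistaken premise it expected the nitro group to ease the cleavage of C4-N6 more than the ester could ease cleavage at C2. C4-N6 should therefore be the longer of the two, with C2-N5 a little shorter. The forecaster judged that rings of this kind should give up dinitrogen under gentle heating. It reasoned that electron-withdrawing groups on the alkene should ease the loss further by stabilizing the emerging diene. It expected the nitro and ester groups to take the barrier somewhat below that of the bare ring.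

Time to put figures on all of this. What follows is electronic energy at B3LYP-D3(BJ)/def2-TZVP on geometries from B3LYP-D3(BJ)/def2-SVP in the gas phase wherever nothing else is named, with each barrier counted from the reactant at its lowest located minimum. The whole step comes with a -38.4 kcal/mol reaction energy in electronic energy between the separate, relaxed molecules of the two sides at B3LYP-D3(BJ)/def2-TZVP//B3LYP-D3(BJ)/def2-SVP in the gas phase. The climb out of the ring comes to a 7.5 kcal/mol barrier in electronic energy above the reactant at its lowest located minimum at B3LYP-D3(BJ)/def2-TZVP//B3LYP-D3(BJ)/def2-SVP in the gas phase. The blind forecast of 29.0 kcal/mol for the barrier in electronic energy above the reactant at its lowest located minimum at B3LYP-D3(BJ)/def2-TZVP//B3LYP-D3(BJ)/def2-SVP in the gas phase came out 21.5 kcal/mol too high.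

The structure at the top of that climb carries a single imaginary frequency of 512i cm-1, and the path has a single stage. Take the bond on the nitro side: the calculation has a C4-N6 distance of 1.51 Å at the reactant end of the path and a C4-N6 distance of 1.87 Å at the transition state. The forecast of 2.15 Å for C4-N6 came out 0.28 Å too long. The bond on the ester side shows a C2-N5 distance of 1.50 Å at the reactant end of the path and a C2-N5 distance of 1.79 Å at the transition state. The forecast of 2.05 Å for C2-N5 came out 0.26 Å too long. C2-N5 at the transition state, 1.79 Å, is shorter than C4-N6, 1.87 Å.

Distances are one measure of progress, and electron counts between atoms are another. For those, the charges are IAO charges and the bond orders are of Wiberg's kind, in the IAO basis, at B3LYP-D3(BJ)/def2-SVP. The two breaking bonds carry a bond order of 0.55 for C4-N6 at the transition state and a bond order of 0.60 for C2-N5. Along the carbon skeleton the calculation has a bond order of 1.30 for C4-C1, a bond order of 1.26 for C9-C2 and a bond order of 1.45 for C1-C9. Between the two nitrogens the count stands at a bond order of 2.39 for N5-N6. C4-N6 stands at 42% of its change in bond order, and C2-N5 stands at 37% of its change in bond order. C4-N6 and C2-N5 are about equally far along at the transition state. On average the two breaking bonds stand at 40% of their change in bond order at the transition state. The blind forecast that the transition state would be early holds: the saddle point is early.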